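`C[N:1]=[N+:9]=[N-:6].COC[C:4](C(=O)OC)=[CH2:8]`

The ring in which the bonds change has five atoms: N1, N9 and N6 of the azide chain, and C4 and C8 of the alkene. The whole change is drawn as `C[N:1]=[N+:9]=[N-:6].COC[C:4](C(=O)OC)=[CH2:8]>>COC[C@@:4]1(C(=O)OC)[N:1](C)[N:9]=[N:6][CH2:8]1`.

The first molecule, `C[N:1]=[N+:9]=[N-:6]`, is methyl azide, a chain of three nitrogens with a methyl group on the end atom N1. As drawn, the middle atom N9 carries a formal positive charge and the terminal atom N6 a formal negative charge; N6 bears no substituent. The second molecule, `COC[C:4](C(=O)OC)=[CH2:8]`, is an alkene with its double bond between C4 and C8. C8 is a methylene end with two hydrogens. C4 bears no hydrogen and carries two groups: a methoxymethyl group, attached through its methylene carbon, and a methyl ester group, attached through its carbonyl carbon.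

In this one step, the new bond N1-C4 forms at the substituted carbon of the alkene, and the new bond N6-C8 forms at its methylene end. C4-C8 drops to a single bond, and N1-N9 drops to a single bond.

The product, `COC[C@@:4]1(C(=O)OC)[N:1](C)[N:9]=[N:6][CH2:8]1`, is a five-membered ring of three nitrogens and two carbons, which reads round as N1, N9, N6, C8, C4. Its one ring double bond is drawn between N9 and N6, and it carries no formal charges. The methyl group stays on N1, which now has three single bonds: to the methyl carbon, to N9 and to C4. The methoxymethyl and methyl ester groups both end up on C4, whose other two neighbours are N1 and C8, and this carbon is drawn as a stereocentre. C8 keeps its two hydrogens and stands between C4 and N6.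

For this reaction's class there is a card, counted over 47 reactions that we computed ourselves; as drawn, each is a 1,3-dipolar cycloaddition of an azide to an alkene, and each has a path that joins its two ends; all of them are computed here along the path that bonds the substituted carbon of the alkene to the substituted nitrogen of the azide, and pair an azide with a 1,1-disubstituted alkene. At ωB97M-V/def2-TZVP//B3LYP-D3(BJ)/def2-SVP in the gas phase, all energies are electronic; a barrier counts from the separated molecules. The card's barriers have a median of 18.1 kcal/mol; eight of ten lie between 16.1 kcal/mol and 21.1 kcal/mol. Tried on its own members, each left out in turn, the median of the others misses the calculated barrier by 2.1 kcal/mol on the mean; 57% of these estimates lie within two kcal/mol. Left out in its turn, this reaction is given 18.3 kcal/mol. Computed for this reaction itself, the barrier is 16.3 kcal/mol. Against the card's middle eight tenths this barrier lies inside the span. The estimate missed by 2.0 kcal/mol, too high; that is about as large as the card's mean error of 2.1 kcal/mol. At the saddle point, N1-C4: between 2.15 Å and 2.27 Å in eight of ten of the card's reactions, 2.20 Å by the card's estimate, 2.18 Å in the calculation; N6-C8: between 1.99 Å and 2.12 Å in eight of ten of the card's reactions, 2.06 Å by the card's estimate, 2.03 Å in the calculation. Judged by how far the bond changes have come, the transition state is early.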